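Notes to self on this pair. The methylseleno member: `C=C/[CH:3]=[N+:2](\C)[CH2-:6].C[Se][CH:7]=[CH2:8]>>C=C[C@@H:3]1[N:2](C)[CH2:6][CH2:8][C@@H:7]1[Se]C`. The methoxy member: `C=C/[CH:3]=[N+:2](\C)[CH2-:6].CO[CH:7]=[CH2:8]>>C=C[C@H:3]1[N:2](C)[CH2:6][CH2:8][C@H:7]1OC`. The two reactions shown share their class: either one, taken from left to right as drawn, is a 1,3-dipolar cycloaddition of an azomethine ylide to an alkene.

The single change: the methylseleno member carries a methylseleno group on C7 of the alkene, and the methoxy member carries a methoxy group on that atom. Left-hand side, for both members: two separate molecules. One is the azomethine ylide, with N2 double-bonded to C3, a formal plus charge on N2 and a formal minus charge on the methylene carbon C6. The other is the alkene, with its double bond between C7 and C8, and C8 is the bare methylene end. Right-hand side: one uncharged molecule holding a ring of five atoms, running N2, C3, C7, C8, C6 and back to N2. The right-hand side has two bonds that the left-hand side lacks: C3-C7 forms and C6-C8 forms. C3-N2 drops to a single bond, and so does C7-C8. The formal charges on N2 and C6 are gone. Now the group's place. On the left it sits directly on C7, an atom whose bonds change, and C8 is its neighbour's position. On the right it sits on the ring carbon C7: the new bond C3-C7 ends on the atom carrying it, and the new bond C6-C8 ends on C8, the neighbour of that atom.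

Structures are not part of the comparison: reactants and products are those optimised at B3LYP-D3(BJ)/def2-SVP for both levels; either member's reaction energy is a difference between the separate, relaxed molecules of the two sides: right-hand side less left-hand side; reaction energies are ranked with their signs, the more negative being the lower, and not ranked at 1.0 kcal/mol or less apart; neither the kind of energy nor the medium changes: each number is an electronic reaction energy in the gas phase. The methylseleno member's reaction energy at B3LYP/def2-SVP amounts to -50.6 kcal/mol, the methoxy member's to -49.1 kcal/mol; the difference comes to 1.5 kcal/mol, and the lower value belongs to the methylseleno member. At B3LYP-D3(BJ)/def2-SVP, -58.9 kcal/mol is computed as the reaction energy of the methylseleno member, -56.1 kcal/mol as that of the methoxy member; the methylseleno member's reaction energy is the lower of the two, by 2.8 kcal/mol. Run the methoxy member's reaction forwards and the methylseleno member's backwards, on paper: the energy of that exchange is the methoxy member's reaction energy less the methylseleno member's. The methylseleno member's reaction energy shifts by -8.3 kcal/mol between B3LYP/def2-SVP and B3LYP-D3(BJ)/def2-SVP; the methoxy member's shifts by -7.0 kcal/mol; that takes the difference from +1.5 kcal/mol to +2.8 kcal/mol: a change of 1.3 kcal/mol. For 603 counted pairs from 487 reactions of the class, this change of level shifts a reaction energy by 7.7 kcal/mol and the difference within a pair by 0.8 kcal/mol, median sizes; in eight pairs out of ten the difference changes by at most 1.4 kcal/mol; a lower member is named at B3LYP/def2-SVP in 487 pairs; at B3LYP-D3(BJ)/def2-SVP that member stays lower in 442, gives way in 2, and the call is too close in 43; the pairs counted for the class include this pair. In the case of one more pair from this class, the difference at B3LYP/def2-SVP serves as the estimate at B3LYP-D3(BJ)/def2-SVP, to within 1.4 kcal/mol eight times out of ten; in 442 of the 487 ranked pairs the lower member stays the same; one reaction energy alone shifts by 7.7 kcal/mol in the median, at least double the 0.8 kcal/mol of a difference; the accuracy of either level is not what these counts test. This pair's own difference changes by 1.3 kcal/mol between the two settings, within the rule's 1.4 kcal/mol; and the methylseleno member keeps the lower reaction energy from B3LYP/def2-SVP to B3LYP-D3(BJ)/def2-SVP.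

How often such an estimate holds was counted on some computed cases of the class; for further cases it may hold less often.

B3LYP-D3(BJ)/def2-SVP puts the reaction energies too high: on the same geometries ωB97M-V/def2-TZVP gives -67.3 kcal/mol for the methylseleno member and -64.8 kcal/mol for the methoxy member.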